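`O[C:3](=[O:1])[NH:2][CH2:4][CH3:9]`

Six atoms carry all the change at the saddle point: O1, C3, N2, C4, C9 and H9 stand in a ring there, and every bond that is made or undone lies along it. The starting material is `CCNC(=O)O`, written with labels as `O[C:3](=[O:1])[NH:2][CH2:4][CH3:9]`. An ethyl group hangs on N2 through C4, and the hydrogen H9 sits on the outer carbon C9. The carbonyl oxygen O1 is bound to C3, which in turn is bound to N2.

Reading round the ring, O1-H9 forms while C9-H9 breaks, and C4-N2 breaks as well. C4-C9 rises to a double bond, which sets free `C=C`. N2-C3 rises to a double bond and C3-O1 drops to a single bond, and what remains is `N=C(O)O`. One molecule thus falls apart into two.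

For somebody who wants to know what such a fragmentation costs, the questions are plain ones. How high is the barrier at the level where the structures were optimised? What do the two further levels give as single points on those same optimised structures? By how much does each of them differ from the starting value?

A word on conventions comes before any energy: the level is B3LYP-D3(BJ)/def2-SVP in the gas phase and the energies are given in electronic energy, unless something else is named; a barrier is counted from the minimum at the reactant end of the path.

With the dispersion-corrected level named ahead of its plain partner and the other level at the end, the barrier in electronic energy above the minimum at the reactant end of the path in the gas phase, always with the saddle point and the minima on both sides as optimised at B3LYP-D3(BJ)/def2-SVP, comes to 70.0 kcal/mol at B3LYP-D3(BJ)/def2-SVP, 71.1 kcal/mol at B3LYP/def2-SVP and 71.2 kcal/mol at ωB97M-V/def2-TZVP.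

The reaction energies have the same three entries. The geometry's own level yields a reaction energy of 46.6 kcal/mol in electronic energy between the minima at the two ends of the path at B3LYP-D3(BJ)/def2-SVP in the gas phase. Next stands a reaction energy of 45.7 kcal/mol in electronic energy between the minima at the two ends of the path at B3LYP/def2-SVP//B3LYP-D3(BJ)/def2-SVP in the gas phase. The third entry is a reaction energy of 42.4 kcal/mol in electronic energy between the minima at the two ends of the path at ωB97M-V/def2-TZVP//B3LYP-D3(BJ)/def2-SVP in the gas phase.

Now the shifts in the barrier, in the same order. Going from B3LYP-D3(BJ)/def2-SVP to B3LYP/def2-SVP//B3LYP-D3(BJ)/def2-SVP, in electronic energy in the gas phase, raises the barrier, counted from the minimum at the reactant end of the path, by 1.1 kcal/mol. Going from B3LYP-D3(BJ)/def2-SVP to ωB97M-V/def2-TZVP//B3LYP-D3(BJ)/def2-SVP, in electronic energy in the gas phase, raises the barrier, counted from the minimum at the reactant end of the path, by 1.1 kcal/mol.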